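How high is the barrier for this step, `FC(F)(F)[C:6]#[N+:7][O-:3].C[C:9](C)=[CH:4]c1ncco1>>C[C:9]1(C)[C:6](C(F)(F)F)=[N:7][O:3][C@@H:4]1c1ncco1`, and how far does that number differ from level to level?

Let us start with the bonds. Two new bonds have to be made: C6-C9 and O3-C4. The drawing shows no bond breaking outright, yet two bonds change. C9-C4 drops to a single bond, and C6-N7 drops from a triple to a double bond.

Now look at the partners. In the first molecule, C6 carries the trifluoromethyl group and is joined to N7, which bears a formal positive charge. N7 is joined to O3, which bears a formal negative charge. In the second molecule, C9 carries two methyl groups, and C4 carries one hydrogen and a five-membered ring with one nitrogen and one oxygen in it. Once both new bonds exist, C9, C6, N7, O3 and C4 make up a new five-membered ring, and C4 is a stereocentre in the product as drawn.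

The step drawn here, read from left to right, is a 1,3-dipolar cycloaddition of a nitrile oxide to an alkene.

The saddle point and the minima on both sides were optimised at B3LYP-D3(BJ)/def2-SVP. Every other level here is a single point on those geometries. That leaves three questions. How high does the saddle point stand above the separated molecules? How much energy separates the two sides of the step? And how far do these numbers differ from one level to the next?

What follows is electronic energy at B3LYP-D3(BJ)/def2-SVP in the gas phase, with each barrier counted from the separated molecules, wherever nothing else is named. On the geometries as optimised, the calculation gives a barrier of 7.9 kcal/mol at B3LYP-D3(BJ)/def2-SVP in the gas phase, in electronic energy, above the separated molecules. The step as a whole comes to a reaction energy of -41.3 kcal/mol at B3LYP-D3(BJ)/def2-SVP in the gas phase, in electronic energy, between the separate, relaxed molecules of the two sides.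

Now take the first single point, M06-2X/6-311+G(d,p). The saddle point comes out with a barrier of 13.2 kcal/mol at M06-2X/6-311+G(d,p)//B3LYP-D3(BJ)/def2-SVP in the gas phase, in electronic energy, above the separated molecules. For the whole step, the result is a reaction energy of -51.6 kcal/mol at M06-2X/6-311+G(d,p)//B3LYP-D3(BJ)/def2-SVP in the gas phase, in electronic energy, between the separate, relaxed molecules of the two sides. With B3LYP-D3(BJ)/def2-SVP as the reference, M06-2X/6-311+G(d,p)//B3LYP-D3(BJ)/def2-SVP gives a barrier, counted from the separated molecules, that is 5.3 kcal/mol higher, in electronic energy in the gas phase.

The second single point uses ωB97M-V/def2-TZVP. Here the saddle point stands at a barrier of 14.2 kcal/mol at ωB97M-V/def2-TZVP//B3LYP-D3(BJ)/def2-SVP in the gas phase, in electronic energy, above the separated molecules. The step as a whole carries a reaction energy of -50.8 kcal/mol at ωB97M-V/def2-TZVP//B3LYP-D3(BJ)/def2-SVP in the gas phase, in electronic energy, between the separate, relaxed molecules of the two sides. With B3LYP-D3(BJ)/def2-SVP as the reference, ωB97M-V/def2-TZVP//B3LYP-D3(BJ)/def2-SVP gives a barrier, counted from the separated molecules, that is 6.3 kcal/mol higher, in electronic energy in the gas phase.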